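`C[Si](C)(C)[CH2:8]/[CH:7]=[CH:1]\[CH:2]=[CH2:6]>>C[Si](C)(C)/[CH:8]=[CH:7]/[CH:1]=[CH:2]\[CH3:6]`

`c1ccc([CH2:8]/[CH:7]=[CH:1]\[CH:2]=[CH2:6])cc1>>c1ccc(/[CH:8]=[CH:7]/[CH:1]=[CH:2]\[CH3:6])cc1`

As drawn, from left to right, either reaction is a [1,5]-sigmatropic hydrogen shift.

Same in both: the reactant is a conjugated diene on a five-carbon chain, running C8, C7, C1, C2, C6. The double bonds sit at C7-C1, drawn cis, and at C2-C6, with C6 as the methylene end. C8, at the other end of the chain, is a saturated carbon carrying H8 and one substituent. The bond changes are shared as well: H8-C6 forms and H8-C8 breaks. H8 travels from one chain end to the other. C8-C7 rises to a double bond, and C1-C2 rises to a double bond. C7-C1 drops to a single bond, and C2-C6 drops to a single bond.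

What differs is the substituent on C8. In the trimethylsilyl member it is a silicon atom carrying three methyl groups, bonded to C8 through that silicon. In the phenyl member it is a six-membered carbon ring, bonded to C8 through one ring carbon. Either way the group stands directly on a reacting atom, the carbon that loses H8. Each product is again a conjugated diene, with C6 now a methyl end holding the former H8. C8-C7 is drawn trans there, C1-C2 cis, and the group stays on C8.

Both members' barriers are counted from the reactant at its lowest located minimum; both media use one set of geometries, optimised in the gas phase; electronic energy and the level B3LYP-D3(BJ)/def2-SVP apply to every barrier here; at 1.0 kcal/mol or less a gap counts as too close to call.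

In the gas phase the barrier is 37.1 kcal/mol for the trimethylsilyl member and 31.1 kcal/mol for the phenyl member; the phenyl member's is the lower by 6.0 kcal/mol.

In a conductor-like polarizable continuum model of acetonitrile the calculation gives 37.4 kcal/mol for the trimethylsilyl member and 31.2 kcal/mol for the phenyl member; the gap is 6.2 kcal/mol, and the lower barrier is the phenyl member's.

The change from the gas phase to the conductor-like model of acetonitrile moves the trimethylsilyl member's barrier by +0.3 kcal/mol and the phenyl member's by +0.1 kcal/mol; with its sign, as the phenyl member's barrier less the trimethylsilyl member's, the gap reads -6.0 kcal/mol and then -6.2 kcal/mol: a move of 0.2 kcal/mol.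

Over 146 counted pairs, made of 105 reactions of this class, by size, the median move is 0.4 kcal/mol for a barrier and 0.2 kcal/mol for a gap, and eight gaps of ten move by 0.6 kcal/mol or less; among the 58 pairs with a called gap in the gas phase the order is the same in the conductor-like model of acetonitrile for 53, the other way round for none and too close to call for 5; this pair is one of those counted.

When a further pair of the class is taken up, take the gap in the gas phase as the estimate of the gap in the conductor-like model of acetonitrile, usually to within 0.6 kcal/mol; the barriers themselves move at least twice as far: 0.4 kcal/mol in the median against 0.2 kcal/mol; what is counted is what the change of medium does to a pair's gap, not the error of the continuum model.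

The gap of this pair moves by 0.2 kcal/mol, which lies within the 0.6 kcal/mol that covers eight cases of ten; the phenyl member has the lower barrier in the gas phase and in the conductor-like model of acetonitrile alike: the order holds.

How often such an estimate holds was counted on some computed cases of the class; for further cases it may hold less often.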